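`C[SiH2:2][CH2:4]/[CH:6]=[CH:8]/c1ccc(C(F)(F)F)cc1>>C[SiH2:2][C@@H:8](c1ccc(C(F)(F)F)cc1)[CH:6]=[CH2:4]`

`C[SiH2:2][CH2:4]/[CH:6]=[CH:8]/c1ccc(F)cc1>>C[SiH2:2][C@H:8](c1ccc(F)cc1)[CH:6]=[CH2:4]`

Read from left to right, both reactions drawn here are of one class: each is a 1,3-silyl shift of an allylsilane.

The 4-(trifluoromethyl)phenyl member and the 4-fluorophenyl member differ at one spot: the para position of the aryl ring holds a trifluoromethyl group in the former and a fluorine atom in the latter. Everything else in the two drawings is identical, apart from the configuration drawn at C8 in the products (arbitrary, as each achiral reactant gives a racemate), and one description covers both. Each reactant is an open-chain allylsilane. Si2 carries a methyl group, two hydrogens and the methylene carbon C4; C4 is bonded to C6, and C6 is double-bonded to C8, which bears the aryl ring and one hydrogen.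

Note to self on the bonds: Si2-C8 forms and Si2-C4 breaks in the same step. C4-C6 rises to a double bond and C6-C8 drops to a single bond. Silicon starts on one end of the three-carbon allyl unit and ends on the other.

On position: the aryl ring sits directly on C8, an atom that gains a bond, but the changed group is further off, on the ring carbon opposite the one attached to C8. Neither the trifluoromethyl group nor the fluorine atom stands on a reacting atom or next to one.

Each product is an isomer of its reactant. C8 holds Si2, the aryl ring, a hydrogen and C6, while C6 and C4 make up a terminal vinyl group. Si2 keeps its methyl group and its two hydrogens. C8 is a stereocentre in both products.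

Which barrier is the lower is said only for gaps over 1.0 kcal/mol; the zero of both barriers is the reactant at its lowest located minimum; the numbers compared are barriers at B3LYP-D3(BJ)/def2-SVP in the gas phase; the geometries come from B3LYP-D3(BJ)/def2-SVP for both kinds of energy, the harmonic frequencies from the same level; the free energies are for 298.15 K, each molecule taken as an ideal gas at 1 atm.

The 4-(trifluoromethyl)phenyl member's barrier stands at 46.8 kcal/mol and the 4-fluorophenyl member's at 47.9 kcal/mol in electronic energy, a gap of 1.1 kcal/mol with the 4-(trifluoromethyl)phenyl member as the lower.

In free energy, the 4-(trifluoromethyl)phenyl member has a barrier of 47.9 kcal/mol and the 4-fluorophenyl member one of 48.2 kcal/mol: 0.3 kcal/mol apart, and so too close to call.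

The change from electronic energy to free energy moves the 4-(trifluoromethyl)phenyl member's barrier by +1.1 kcal/mol and the 4-fluorophenyl member's by +0.3 kcal/mol; the gap between the two, counted as the 4-fluorophenyl member's barrier less the 4-(trifluoromethyl)phenyl member's, changes from +1.1 kcal/mol to +0.3 kcal/mol, by 0.8 kcal/mol.

With 257 pairs of 198 reactions of this class counted, the sizes of the moves have these medians: 0.4 kcal/mol for a barrier, 0.3 kcal/mol for a gap; for eight of ten gaps the move is 0.6 kcal/mol or less; of the 166 pairs whose gap is called in electronic energy, the order in free energy is the same in 153, the reverse in none and too close to call in 13; the count takes in this pair too.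

When a further pair of the class is taken up, what the gap is in electronic energy serves as the estimate in free energy, and eight of ten stay within 0.6 kcal/mol of that; a barrier by itself moves by 0.4 kcal/mol in the median, more than a gap (0.3 kcal/mol) but less than twice as far; what is counted is what the change of the kind of energy does to a pair's gap, not the error of the harmonic treatment.

This pair's gap moves by 0.8 kcal/mol, beyond the allowance of 0.6 kcal/mol; the order of the two is called in electronic energy and too close to call in free energy.

How often such an estimate holds was counted on some computed cases of the class; for further cases it may hold less often.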